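What bonds have to be made and broken in `CC(C)(C)[C:2]#[N+:10][CH-:9]/[CH:4]=[CH:6]\[CH3:5]>>CC(C)(C)/[CH:2]=[N:10]/[CH:9]=[CH:4]\[CH:6]=[CH2:5]`?

H5-C2 has to form and H5-C5 has to break, with H5 passing from C5 to C2. As drawn, from left to right, this step is a [1,6] shift of hydrogen from a methyl group, cis to the dipole on the far carbon of the vinyl group, to the nitrile carbon of a C-vinyl nitrile ylide, giving a 2-azatriene.

In the reactant, C2 carries a tert-butyl group and a triple bond to N10. N10 bears the positive formal charge, and its other neighbour, C9, bears the negative one along with one hydrogen. C9 is joined to C4, C4 is doubly bonded to C6, and C6 holds C5, the methyl carbon with H5 among its three hydrogens. C4 and C6 hold one hydrogen each.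

In the product, C2 bears the former H5 and a double bond to N10, and no atom has a formal charge. C2 has two neighbours in the reactant and three in the product. C5-C6 rises to a double bond, and C5 is now a methylene end with two hydrogens. C4-C9 rises to a double bond, and C6-C4 drops to a single bond.

The structures are the gas-phase ones throughout, and a solvent model is laid on them in single-point calculations; as its zero a barrier has the reactant at its lowest located minimum; every barrier here is an electronic energy at B3LYP-D3(BJ)/def2-SVP. This step has a barrier of 12.3 kcal/mol in the gas phase and one of 12.9 kcal/mol in a conductor-like polarizable continuum model of toluene, and the shift is +0.6 kcal/mol. In the class as counted, 166 steps, the median shift of the barrier is +0.6 kcal/mol; eight of ten lie between +0.4 kcal/mol and +0.8 kcal/mol; this step, itself counted, lies within that span. Should a further step of the class come up, the estimate of the barrier in the conductor-like model of toluene is the value in the gas phase plus 0.6 kcal/mol; the margin on that is 0.2 kcal/mol (so far does the span reach from its median); that margin is on the change of medium alone. Put to this step, the rule gives 12.3 kcal/mol plus 0.6 kcal/mol, or 12.9 kcal/mol: to the tenth the barrier computed in the conductor-like model of toluene; the barrier in the gas phase, left as it is, lies 0.6 kcal/mol from the value computed in the conductor-like model of toluene.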